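Which bonds have to be made and broken on the way across `CCC(=O)c1cccc(-[n:1]2[n:6][c:8](C)[o:7][c:4]2=O)c1>>CCC(=O)c1cccc([N-:1][N+:6]#[C:8]C)c1.O=[C:4]=[O:7]`? As drawn, from left to right, this step is a loss of carbon dioxide from a 1,3,4-oxadiazol-2(3H)-one to a nitrile imine.

Take the left side first. What is the molecule? It has a five-membered ring of N1, N6, C8, O7 and C4, joined to a benzene ring through N1. Follow the ring round: N1 is bonded to N6, N6 is double-bonded to C8, C8 is bonded to O7, O7 is bonded to C4, and C4 closes the ring on N1. What sits on those atoms? C8 carries a methyl group, C4 carries a carbonyl oxygen outside the ring, and N6 has its two ring neighbours and nothing else. The benzene ring holds a propanoyl group meta to N1. That ketone bears no labels and stands unchanged on both sides of the arrow.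

So what has to change? Two bonds break, C8-O7 and N1-C4, and both are ring bonds. And what is made? You will find no bond between atoms that were apart on the left. The five-membered ring is gone, and two molecules stand on the right. C4-O7 rises to a double bond, so C4 now bears two double-bonded oxygens: that is the carbon dioxide. C8-N6 rises to a triple bond. In the other molecule, C8 keeps its methyl group, N6 bears a formal positive charge, and N1 bears a formal negative charge next to the benzene ring.

Barriers from the reactant at its lowest located minimum, in electronic energy, in the gas phase, on geometries optimised at B3LYP-D3(BJ)/def2-SVP. 53.3 kcal/mol at B3LYP/def2-SVP, 53.6 kcal/mol at B3LYP-D3(BJ)/def2-SVP: this step's barrier moves by +0.3 kcal/mol between the two. Eight of ten of the 35 steps of its class computed alike show a move between -0.1 kcal/mol and +0.2 kcal/mol, with a median of +0.1 kcal/mol: this step lies over the upper end of that span. The class's median move, +0.1 kcal/mol, is small: what counts on a next step of this class computed alike is the allowance: the barrier at B3LYP/def2-SVP with the median added came within 0.2 kcal/mol of the barrier at B3LYP-D3(BJ)/def2-SVP in eight of ten or more of these steps. Held against this step: the sum, 53.4 kcal/mol, lies 0.2 kcal/mol from the barrier at B3LYP-D3(BJ)/def2-SVP, 53.6 kcal/mol: inside the allowance.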